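Read the drawing with me, starting from the four-membered carbon ring and the groups on it: `CS[C:1](=[S:7])[O:3][C:4]1(c2cccnc2)CC[CH2:5]1>>CS[C:1]([SH:7])=[O:3].c1cncc([C:4]2=[CH:5]CC2)c1`. The step drawn here, read from left to right, is a Chugaev elimination. What sits on C4? You find two groups there besides its two ring bonds: a pyridine ring, joined through a carbon with one carbon between it and the ring nitrogen, and the oxygen O3. C4 bears no hydrogen. Beside it stands C5, a ring methylene, and H5 is one of its two hydrogens. What hangs on O3? It leads to C1, and C1 carries a double bond to the sulfur S7 and a methylsulfanyl group. Which bonds must change? H5 passes from C5 to S7: H5-C5 breaks and H5-S7 forms. C4-O3 breaks as well, and the reactant comes apart into two molecules. At the saddle point the reacting atoms form a ring of six atoms: S7, H5, C5, C4, O3 and C1. What is new in the products? In the alkene product, C5-C4 rises to a double bond within the four-membered ring, a cyclobutene with the pyridine ring on C4. In the other product, O3-C1 rises to a double bond, C1-S7 drops to a single bond, and S7 now bears the former H5. Geometries from B3LYP-D3(BJ)/def2-SVP; on them electronic energies in the gas phase, barriers from the reactant at its lowest located minimum. At B3LYP-D3(BJ)/def2-SVP this step's barrier is 24.0 kcal/mol, at B3LYP-D3(BJ)/def2-TZVP 22.7 kcal/mol: a move by -1.3 kcal/mol. Computed alike, 224 steps of its class show a median move of -1.6 kcal/mol; eight of ten moves range from -2.6 kcal/mol to -0.9 kcal/mol: this step lies inside that span. The B3LYP-D3(BJ)/def2-TZVP barrier of a next step computed alike is estimated from its B3LYP-D3(BJ)/def2-SVP barrier by adding the class's median, and 1.0 kcal/mol is the allowance: in the class itself that held for eight of ten or more of the steps. If nothing is added, this step's barrier at B3LYP-D3(BJ)/def2-SVP is 1.3 kcal/mol off the one at B3LYP-D3(BJ)/def2-TZVP; the sum with the median is 22.4 kcal/mol, 0.3 kcal/mol the distance left: within the allowance. The 224 steps counted include this step. On the same geometries the more reliable ωB97M-V/def2-TZVP gives this step a barrier of 33.0 kcal/mol.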